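`Cc1ccc(Nc2nc(N)nc(CS[C@H:6](C)[C:4](=[O:1])[N:2]3[CH2:3]CCCC[CH2:5]3)n2)cc1`

Start with the rings. A benzene ring bearing a methyl group is tied through an amine nitrogen to a triazine ring, and that triazine also holds an amino group. From the triazine a chain of methylene, sulfur and the methine C6 runs to the carbonyl carbon C4, which is bonded to N2, the nitrogen of an azepane ring. Here is the whole molecule: `Cc1ccc(Nc2nc(N)nc(CS[C@H:6](C)[C:4](=[O:1])[N:2]3[CH2:3]CCCC[CH2:5]3)n2)cc1`.

Now, what moves here? The step is a rotation about the bond from carbon to nitrogen of a tertiary amide. Look at what sits on that bond. C4 holds O1 and C6, and C6 holds a methyl group, a hydrogen and the sulfur. N2 holds C3 and C5, the methylene carbons of the azepane ring, and the rest of that ring ties them together behind the nitrogen. The benzene and triazine rings stand at the far end of the chain, away from the turning bond. The drawing gives you the bonds and leaves the shape open. The origin of both energies and geometries is a neural network potential, OrbMol v2.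

Which ring carbon stands beside O1 at each end? The side of O1 is held by C5 in the first minimum and by C3 in the second minimum. How far round does the azepane go? The torsion angle O1-C4-N2-C5 reads 75° in the transition state, against about 0° in the first minimum and about 180° in the second minimum. The torsion O1-C4-N2-C3 runs from about 180° in the first minimum to -55° in the transition structure and to about -5° in the second minimum. And where do the ring carbons point at the top? At the saddle point both groups on N2 lean toward O1, one on each face of the carbonyl plane.

What happens to the turning bond itself? C4-N2 comes to 1.44 Å in the transition state, against 1.36 Å in the first minimum and 1.36 Å in the second minimum. Does the nitrogen keep its shape? The angle sum at N2 goes from 360° in the first minimum to about 340° at the saddle point and to 360° in the second minimum. Turn now to the neighbours of C4. C4-O1 stands at 1.20 Å at the transition state, against 1.22 Å in the first minimum and 1.22 Å in the second minimum, and in the first minimum C4-C6 is 1.53 Å, at the saddle point 1.51 Å, in the second minimum 1.53 Å. Does the other side of the carbonyl stay still? C6-C4 turns as well on the way.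

What does the passage cost? The zero is the first minimum, with gas-phase electronic energy, except where stated. You pay a climb of 20.1 kcal/mol in electronic energy to the saddle point, and the full thermal count gives a free energy barrier of 19.6 kcal/mol at 298 K and one atmosphere (Grimme's treatment of low modes). The barrier is that of one starting conformer. Which end sits lower? End minus start is 0.9 kcal/mol in electronic energy, too little to call one the lower. In free energy at 298 K, the end minus the start is 0.9 kcal/mol. Now mark the path you have walked. Just one of the two paths over the top was calculated. What stands behind these energies? OrbMol v2 was fitted to ωB97M-V in def2-TZVPD.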